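`O=C1CC[N+:9](=[CH2:5])[N-:8]1.C[CH:4]=[CH2:6]>>C[C@@H:4]1[CH2:5][N:9]2CCC(=O)[N:8]2[CH2:6]1`

`O=C1CC[N+:9](=[CH2:5])[N-:8]1.O=[N+]([O-])[CH:4]=[CH2:6]>>O=C1CC[N:9]2[CH2:5][C@@H:4]([N+](=O)[O-])[CH2:6][N:8]12`

Taken from left to right as drawn, each of the two reactions is a 1,3-dipolar cycloaddition of an azomethine imine to an alkene.

The methyl member and the nitro member start from one and the same azomethine imine on the left-hand side, a five-membered ring that holds a carbonyl group and two adjacent nitrogen atoms. In this ring N9 carries the formal positive charge and a double bond to the exocyclic methylene carbon C5, and N8, bonded to the carbonyl carbon, carries the formal negative charge. Its partner in each reaction is an alkene with the double bond C4-C6, in which C6 is a methylene end. The right-hand side of each reaction is a single molecule of two five-membered rings that share the bond between the two nitrogen atoms. The new ring runs through N9, C5, C4, C6 and N8. C5-C4 and N8-C6 are the new bonds. C5-N9 drops to a single bond, C4-C6 drops to a single bond, and the formal charges on N8 and N9 are gone. The one group changed is the group on C4: the methyl group in the methyl member, the nitro group in the nitro member. It stands directly on an atom whose bonds change, on the alkene carbon C4 on the left-hand side and on the ring carbon C4, bonded to C5 and C6, on the right-hand side.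

Which member has the lower, that is the more negative, reaction energy is said only for differences above 1.0 kcal/mol; right-hand side less left-hand side, taken between the separate, relaxed molecules of the two sides: that is either member's reaction energy; reactants and products keep the structures optimised at B3LYP-D3(BJ)/def2-SVP, at whichever level their energy is computed; neither the kind of energy nor the medium changes: each number is an electronic reaction energy in the gas phase.

The reaction energies at B3LYP-D3(BJ)/def2-SVP are -42.2 kcal/mol (the methyl member) and -44.3 kcal/mol (the nitro member); the difference comes to 2.1 kcal/mol, and the lower value belongs to the nitro member.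

The methyl member has a reaction energy of -33.9 kcal/mol at B3LYP-D3(BJ)/def2-TZVP, the nitro member one of -34.6 kcal/mol; the two differ by 0.7 kcal/mol: too close to call.

The difference, the nitro member's reaction energy less the methyl member's, is itself a reaction energy: that of a formal exchange, the nitro member's reaction run forwards and the methyl member's run backwards.

The step from B3LYP-D3(BJ)/def2-SVP to B3LYP-D3(BJ)/def2-TZVP changes the reaction energy of the methyl member by +8.3 kcal/mol and that of the nitro member by +9.7 kcal/mol: the difference goes from -2.1 kcal/mol to -0.7 kcal/mol, a change of 1.4 kcal/mol.

Within the class (288 counted pairs from 303 reactions), a reaction energy shifts by 8.8 kcal/mol in the median, a difference by 0.5 kcal/mol (sizes only); eight in ten differences change by 1.1 kcal/mol at most; 200 pairs can be ranked at B3LYP-D3(BJ)/def2-SVP, and at B3LYP-D3(BJ)/def2-TZVP the ranking is unchanged in 179, reversed in none and lost, as too close, in 21; the pairs counted for the class include this pair.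

In the case of one more pair from this class, take the difference as it stands at B3LYP-D3(BJ)/def2-SVP and use that value at B3LYP-D3(BJ)/def2-TZVP: eight pairs out of ten stay within 1.1 kcal/mol; the ranking is kept in 179 of 200 ranked pairs; one reaction energy alone shifts by 8.8 kcal/mol in the median, at least double the 0.5 kcal/mol of a difference; the 1.1 kcal/mol reflects how the differences scatter, not how accurate either level is.

Held against that rule, this pair's difference changes by 1.4 kcal/mol, outside the rule's 1.1 kcal/mol; at B3LYP-D3(BJ)/def2-SVP the lower reaction energy belongs to the nitro member; at B3LYP-D3(BJ)/def2-TZVP the call is too close.

How often such an estimate holds was counted on some computed cases of the class; for further cases it may hold less often.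

The reaction energies are better taken from ωB97M-V/def2-TZVP, which on the same geometries gives -44.5 kcal/mol for the methyl member and -45.7 kcal/mol for the nitro member.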